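In `O=[C:6]1[C@H:7]2[CH:10]=[C:4](C(F)(F)F)[C@@H:3]([O:9]1)[C:8](c1ccccn1)=[CH:1]2>>O=[C:6]=[O:9].FC(F)(F)[c:4]1[cH:10][cH:7][cH:1][c:8](-c2ccccn2)[cH:3]1` two bonds have to break, C7-C6 and C3-O9, and no bond has to form between atoms that start apart. The step drawn here, read from left to right, is a retro-Diels-Alder loss of carbon dioxide from the bicyclic adduct of a 2-pyrone and an alkyne.

What holds these two bonds in place? The reactant is a bicycle with two bridgehead carbons, C7 and C3, each bearing one hydrogen. Three bridges of two atoms join them: C10 and C4, linked by a double bond; C1 and C8, linked by a double bond; and C6 and O9, a carbonyl carbon and the ring oxygen bound to it. Each pair of bridges makes a six-membered ring.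

What sits at the reacting atoms? C4 bears a trifluoromethyl group. C8 bears a pyridyl ring, joined through the carbon next to its nitrogen. C10 and C1 bear one hydrogen each, and C6 bears the carbonyl oxygen.

What becomes of the bridge of C6 and O9? It leaves as a separate molecule, and O9-C6 rises to a double bond. C6 now bears two doubly bound oxygens.

What is new in the carbon ring? C3, C4, C10, C7, C1 and C8 now form a benzene ring. C7-C10, C7-C1, C4-C3 and C3-C8 each gain double-bond character, and C10-C4 and C1-C8 no longer stand as isolated double bonds. C3 and C7 now bear a hydrogen each and no bridge.

Both barriers count from the reactant at its lowest located minimum, at B3LYP-D3(BJ)/def2-SVP in the gas phase, with geometries and harmonic frequencies of that level; in this class one molecule passes through the saddle point.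

Zero-point energy is what a molecule's vibrations keep at absolute zero; a barrier takes in its change from starting point to saddle point.

This step's barrier is 16.9 kcal/mol in electronic energy and 15.0 kcal/mol with zero-point energy: a correction of -1.9 kcal/mol.

The class is counted over 356 steps: their median correction is -1.7 kcal/mol, and four in five of them fall between -1.9 kcal/mol and -1.5 kcal/mol; the step told here lies at the lower end of that range.

For a further step of the class: its electronic barrier less 1.7 kcal/mol, margin 0.2 kcal/mol: enough in at least four of five counted steps.

Tried on this step: 16.9 kcal/mol with 1.7 kcal/mol taken off comes to 15.2 kcal/mol; the calculation gives 15.0 kcal/mol: 0.2 kcal/mol off, inside the margin.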